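The reactant `Nc1[nH][cH:9][c:1]([OH:8])[n:3]1` is a five-membered ring with two nitrogens. C1 carries the hydroxyl oxygen O8 and is bonded to the ring nitrogen N3 on one side and to C9 on the other. C9 carries one hydrogen and is bonded to the ring nitrogen that bears a hydrogen. An exocyclic amino group sits on the carbon between the two ring nitrogens. In the product `NC1=[N+:3]=[C-:1][C@@H:9]([OH:8])N1` the hydroxyl group stands on C9, which now has four substituents, while C1 is left with two ring neighbours only and is drawn with a negative formal charge next to a positively charged N3. Two bonds change as drawn: C1-O8 breaks and O8-C9 forms. C1, C9 and O8 are the three reacting atoms, so the transition state contains a three-membered ring.

The forecaster reasoned that the oxygen would have to slide across the edge between the two carbons while keeping contact with both. It reasoned that complete departure of the hydroxyl group should cost more than such a bridged passage, so the two bond changes were expected to be coupled. A single transition state with no resting place on the way was therefore expected. The forecaster judged that the product would lie very high in energy, since the ring conjugation would be interrupted and C1 would be left as a bare divalent centre. On that ground the forecaster expected a transition state close to the product in character. The barrier was expected to exceed the energy cost of the reaction and to include the cost of the three-centre bridge.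

Two conventions are needed for the walk along the path. For the energies, what follows is electronic energy at B3LYP-D3(BJ)/def2-SVP in the gas phase wherever nothing else is named, with each barrier counted from the minimum at the reactant end of the path. For the bonds, by bond order is meant the Wiberg bond order in the IAO basis.

On the reactant side of the summit the thing to look at is how O8 is shared between its old and its new carbon: 26% into the stretch of the path in which the bonds change, the electronic energy at B3LYP-D3(BJ)/def2-SVP in the gas phase stands at 94.2 kcal/mol above the minimum at the reactant end of the path; O8-C9 is 1.94 Å long (bond order 0.25), C1-O8 is 1.62 Å long (0.79). The top of the path comes next, and the transition state lies at 40% of the stretch of the path in which the bonds change. The calculation gives a barrier of 99.7 kcal/mol in electronic energy above the minimum at the reactant end of the path at B3LYP-D3(BJ)/def2-SVP in the gas phase. On the same geometries the calculation gives a barrier of 94.6 kcal/mol in electronic energy above the minimum at the reactant end of the path at ωB97M-V/def2-TZVP//B3LYP-D3(BJ)/def2-SVP in the gas phase. On the height, the blind forecast of 75.0 kcal/mol for the barrier in electronic energy above the minimum at the reactant end of the path at B3LYP-D3(BJ)/def2-SVP in the gas phase came out 24.7 kcal/mol too low. On the location of the summit, the blind forecast that the transition state would be late does not hold: judged by how far the bond changes have come, the transition state is central.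

Beyond the summit the same two distances from O8 are worth reading again, together with the energy that remains: 77% into the stretch of the path in which the bonds change, the electronic energy at B3LYP-D3(BJ)/def2-SVP in the gas phase stands at 78.7 kcal/mol above the minimum at the reactant end of the path; O8-C9 is 1.47 Å long (bond order 0.89), C1-O8 is 2.03 Å long (0.20).

What remains is the course of the two bond changes. As to the number of stages, the blind forecast that the path would run in one stage holds: along the path the bonds change in one stage. On the sequence, the forecast that the two bonds would change together along the path is left without a verdict here.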